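Which bonds change in this step between a pyrone and an alkyne, and what does its barrier come to in two kinds of calculation? In the labelled reaction `O=c1o[cH:8][cH:9][cH:4][c:3]1C(F)(F)F.CC(=O)[C:1]#[CH:5]>>CC(=O)[C:1]1=[CH:5][C@:3]2(C(F)(F)F)C(=O)O[C@H:8]1[CH:9]=[CH:4]2`, a trifluoromethyl group sits on C3, next to the ring's carbonyl carbon, and an acetyl group sits on C1 of the triple bond. The step drawn here, read from left to right, is a Diels-Alder reaction of a 2-pyrone with an alkyne.

The pyrone `O=c1o[cH:8][cH:9][cH:4][c:3]1C(F)(F)F` is a six-membered lactone ring. Its ring carbons run from the carbonyl carbon through C3, C4 and C9 to C8, and C8 is bonded to the ring oxygen. C4, C9 and C8 each carry a hydrogen, while C3 carries the trifluoromethyl group. In the Kekulé drawing, C3-C4 and C9-C8 are the two carbon-carbon double bonds of the ring. The alkyne `[CH:5]#[C:1]C(C)=O` is a ketone with a terminal triple bond, C1-C5: C5 bears a hydrogen and C1 bears the acetyl group.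

Two bonds form. C3-C5 joins the carbon bearing the trifluoromethyl group to the hydrogen-bearing end of the alkyne, and C8-C1 joins the carbon beside the ring oxygen to the acetyl-bearing end. In the same step C1-C5 drops to a double bond, C3-C4 and C9-C8 each drop to a single bond, and C4-C9 rises to a double bond.

The product `CC(=O)[C:1]1=[CH:5][C@@:3]2(C(F)(F)F)[CH:4]=[CH:9][C@@H:8]1OC2=O` holds a new six-membered carbon ring, spanned by a lactone bridge of the carbonyl carbon and the ring oxygen. C3 now bears C5 as its fourth carbon neighbour, and C8 bears C1 beside its hydrogen and the ring oxygen.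

Counted from the separated molecules: electronic energies, gas phase, geometries from B3LYP-D3(BJ)/def2-SVP throughout. This step's barrier is 22.5 kcal/mol at B3LYP/def2-SVP and 13.3 kcal/mol at B3LYP-D3(BJ)/def2-SVP: it moves by -9.2 kcal/mol. Its class, 163 steps computed alike, has a median of -9.9 kcal/mol for that change, with eight of ten from -11.0 kcal/mol to -8.7 kcal/mol: this step lies inside that span. The barrier at B3LYP/def2-SVP with the class's median added came within 1.2 kcal/mol of the barrier at B3LYP-D3(BJ)/def2-SVP in eight of ten or more of these steps: allow for as much on a next step of the class. For this step too the sum came within the allowance: 12.6 kcal/mol, 0.7 kcal/mol from its barrier at B3LYP-D3(BJ)/def2-SVP; with nothing added the two barriers lie 9.2 kcal/mol apart; this step is one of the 163 steps counted.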